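Student: How high is the barrier when `C=C=NC` adds to `[H]/N=C(/C)OC`, and what does the transition state look like?

Let us begin with what a forecaster had in hand. It saw the two reactants, the single product `[H]/N=C(/C)N(C)C(=C)OC`, the list of bonds that change, and the method. It saw none of the computed numbers. With labels the reaction is `C=[C:9]=[N:8]C.[H]/N=[C:2](/C)[O:7]C>>[H]/N=[C:2](/C)[N:8](C)[C:9](=C)[O:7]C`. Reading the drawings, C2-N8 forms, O7-C9 forms and C2-O7 breaks. The methoxy oxygen O7 sits on C2 in the reactant and on C9 in the product. The reacting atoms C2, O7, C9 and N8 make a ring of four atoms at the transition state.

On the barrier, the forecaster reasoned that a four-centre exchange is a costly arrangement. It reasoned that nothing around the molecules would stabilise a separation of charge. The forecaster judged the lone pair on N8 a mediocre nucleophile. It thought C2 a weak electrophile, because the methoxy group and the imine nitrogen were thought to donate into it, a mistake in the case of the imine nitrogen, which withdraws electron density from C2. The forecaster argued that methoxide would be a poor leaving group and should therefore be handed directly to C9. From all this it expected a high barrier.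

On the geometry, the forecaster pictured a tetrahedral-type arrangement at C2, which it thought would push the methoxy group out. C2-O7 should therefore be clearly stretched beyond an ordinary single bond. O7-C9 was expected to be long as well, because the forecaster pictured the oxygen in flight between the two carbons.

On the position, the forecaster thought that giving up a cumulene would release some energy, which it argued speaks against a late transition state. It reasoned that the stretched breaking bond and the bending of the ketenimine would speak against an early one. The two oxygen bonds were expected to be extended to a like degree, and the forecaster concluded that the transition state would be central.

Bond orders (Wiberg, IAO basis) and IAO charges are ours, at B3LYP-D3(BJ)/def2-SVP on the geometries of the RGD1 data set. The saddle point and the energies are that set's own: electronic energies at B3LYP-D3/TZVP in the gas phase, each side as the set optimised it, each molecule on its own. The set assigned the saddle point to this reaction with a trained classifier, and it reports no path followed from it at a DFT level.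

Take the oxygen bonds one at a time. The optimised saddle point has O7-C9 at 1.51 Å at the transition state. For this forming bond, the forecast of 2.00 Å for O7-C9 came out 0.49 Å too long. Its partner on the other side of the oxygen is the breaking bond, and the geometry shows C2-O7 at 1.68 Å. Here the forecast of 1.90 Å for C2-O7 came out 0.22 Å too long. The third changing bond closes the ring of four, and the calculation finds C2-N8 at 2.28 Å.

The bond orders describe the same picture in another currency. On how far each has come: O7-C9 has made 75% of its change in bond order, C2-O7 has made 46% of its change in bond order, and C2-N8 has made 18% of its change in bond order. The bond inside the ketenimine changes too, with a bond order of 1.44 for N8-C9. Over the whole ring, the three forming and breaking bonds have made 46% of their change in bond order on average. As to where the saddle point lies between the two sides, the blind forecast that the transition state would be central holds: the transition state is central.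

Now the energies, which answer the opening half of your question. The two sides differ by a -18.0 kcal/mol reaction energy. For the way back the data set has a 66.0 kcal/mol reverse barrier above the product. In the forward direction the computed climb is a barrier above the separate reactants that comes to 48.0 kcal/mol. The blind forecast of 45.0 kcal/mol for the barrier came out 3.0 kcal/mol too low.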